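What stands on and next to the reacting atoms in `CC(C)[C:6](C(C)C)=[C:5]=O.[CH:2]#[CH:4]>>CC(C)[C:6]1(C(C)C)[C:5](=O)[CH:2]=[CH:4]1`? The step drawn here, read from left to right, is a [2+2] cycloaddition of a ketene with an alkyne to a cyclobutenone.

What does the ketene carry? In `CC(C)[C:6](C(C)C)=[C:5]=O` a chain of three atoms, C6, C5 and oxygen, is joined by two double bonds. C6 is the substituted end of that chain: it bears two isopropyl groups, attached through their methine carbons, and no hydrogen. C5 stands between C6 and the oxygen and carries nothing else. Each isopropyl group ends in two methyl groups, so four methyl groups stand two bonds from C6. None of these carbons bears a label of the reaction.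

What does the other partner carry? The alkyne `[CH:2]#[CH:4]` is acetylene: C2 and C4 are joined by a triple bond, and each bears one hydrogen and no other group. Nothing but the labels tells these two carbons apart as drawn.

Which bonds change? Two bonds form, C6-C4 and C5-C2. Thus C6 is joined to one alkyne carbon and C5 to the other. C6-C5 drops to a single bond. The triple bond C2-C4 becomes a double bond. The carbon-oxygen bond at C5 stays double as drawn, and the isopropyl groups and both hydrogens stay on their carbons.

What is new in the product? The molecule `CC(C)[C:6]1(C(C)C)[C:5](=O)[CH:2]=[CH:4]1` contains a four-membered ring of carbon atoms. C5 is now a ring ketone carbon, C6 a ring carbon bearing both isopropyl groups, and C2 and C4 are joined by the ring's double bond, each with its hydrogen.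

Barriers from the separated molecules, in electronic energy, in the gas phase, on geometries optimised at B3LYP-D3(BJ)/def2-SVP. Between B3LYP-D3(BJ)/def2-SVP and B3LYP-D3(BJ)/def2-TZVP this step's barrier moves by +3.3 kcal/mol: from 25.3 kcal/mol to 28.6 kcal/mol. In its class, 33 steps computed alike, the same change comes to +2.9 kcal/mol in the median and to between +2.2 kcal/mol and +3.8 kcal/mol in eight of ten: this step lies inside that span. What to allow for on a next step of this class computed alike: 0.9 kcal/mol around the barrier at B3LYP-D3(BJ)/def2-SVP with the class's median added, as in eight of ten or more of these steps. For this step too the sum came within the allowance: 28.2 kcal/mol, 0.4 kcal/mol from its barrier at B3LYP-D3(BJ)/def2-TZVP; without the median added the miss is 3.3 kcal/mol; this step is one of the 33 steps counted.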